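The bonds to be made and broken stand in one line: `O=C[C:2]#[N+:9][S-:4].C[C:1](c1cccnc1)=[CH2:6]>>C[C@:1]1(c2cccnc2)[C:2](C=O)=[N:9][S:4][CH2:6]1`. C2-C1 forms, and S4-C6 forms. No bond breaks outright. C1-C6 drops to a single bond, and C2-N9, drawn as a triple bond, drops to a double bond.

What are the two partners? One is a short open chain: a formyl group sits on C2, C2 is triply bonded to N9, and N9 is bonded to S4. N9 carries a formal plus charge and S4 a formal minus charge, and the two atoms at the ends of this reacting stretch are C2 and S4. The other partner is an alkene. Its C1 bears a methyl group and a pyridine ring, and its C6 is a bare methylene end.

Which end meets which? The reaction as drawn joins C2 to the substituted carbon C1, and S4 to the methylene end C6. The atoms C2, N9 and S4 stay linked in their order, and C1 and C6 stay bonded to each other, so the two partners close one ring.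

What does the product look like? Its ring has five atoms: C1, C2, N9, S4 and C6. C1 now has four carbon neighbours, namely the methyl group, the pyridine ring, C2 and C6, and it is a stereocentre as drawn. C2 keeps the formyl group and is doubly bonded to N9, N9 and S4 remain joined by a single bond, and the formal charges are gone.

How high is the saddle point between the two partners and the product?

No structure was relaxed in a solvent: each number there rests on single points at the gas-phase geometries and is set against the gas phase; energies are electronic, at B3LYP-D3(BJ)/def2-SVP, the barrier counted from the complex of the two partners; 0.5 kcal/mol or less counts as about the same. The calculation finds for this step a barrier of 10.9 kcal/mol in the gas phase. With the conductor-like model, acetonitrile raises the barrier by 0.4 kcal/mol; toluene raises it by 0.2 kcal/mol: both count as about the same as in the gas phase. With SMD, acetonitrile raises the barrier by 1.2 kcal/mol; toluene raises it by 1.1 kcal/mol. Between the conductor-like model and SMD the barrier differs most for toluene: by 0.9 kcal/mol, SMD's being the higher.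

Charges are IAO charges. C1 and C6 are the alkene carbons, C2 is the carbon bearing the formyl group, N9 is the nitrogen and S4 is the sulfur; at them C2-C1 and S4-C6 form, C1-C6 drops to a single bond and C2-N9 drops to a double bond. At the transition state the labelled atoms bear 0.15 e more charge, signs aside, than at the reactant end of the path. In every 100 steps computed alike whose labelled atoms bear over 0.10 e more charge, signs aside, at the transition state, acetonitrile in the conductor-like model lowers the barrier in 64, raises it in 15 and leaves it about the same in 21: this step belongs to the 21 with about the same barrier; in SMD acetonitrile raises this step's barrier.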